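How far along its path does the saddle point lie when this fluorinated ring gives off carbon dioxide, and does this step go with others of its kind?

Good question, and the place to begin is with what sits on each atom as drawn: `O=[C:3]1[CH2:7][CH:4]=[C:2](F)[CH2:1][O:6]1>>O=[C:3]=[O:6].F[C:2]([CH:4]=[CH2:7])=[CH2:1]`. Fluorine stands on C2, and that carbon bears no hydrogen. C2 is one end of the ring's carbon-carbon double bond. C4 is the other end, and it carries a single hydrogen. A methylene group stands on each side of that double bond: C1 is joined to C2, and C7 is joined to C4. Next to C1 is the ring oxygen O6, and next to C7 is C3. C3 carries a doubly bonded oxygen outside the ring and is also joined to O6, and these atoms make up the ester group. Walking round the ring, we pass six atoms: C3, C7, C4, C2, C1 and O6. Without its labels, the reactant is `O=C1CC=C(F)CO1`.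

As drawn, from left to right, this step is a retro-hetero-Diels-Alder loss of carbon dioxide from a 3,6-dihydro-2-pyranone to a diene.

Now let us follow the atoms from one side of the arrow to the other. Two bonds break: C7-C3 and C1-O6. They stand on either side of the O6-C3 link, and between them they cut the ring into two fragments. One fragment holds C3, O6 and the oxygen outside the ring. In it, O6-C3 rises to a double bond, while the oxygen outside the ring keeps its double bond to C3. C3 then has two double bonds to oxygen, and this fragment is the carbon dioxide, `O=C=O`.

The other fragment is the chain of four carbons C1, C2, C4 and C7. Here C2-C1 rises to a double bond and C7-C4 rises to a double bond, while C4-C2 drops to a single bond. Each hydrogen stays on its carbon, and the fluorine stays on C2. C1 and C7 are now the two methylene ends of the chain, and C2 and C4 are its two inner carbons. This fragment is the fluorinated diene, `C=CC(=C)F`.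

How far a bond has come means the share that it has made of its change in Wiberg bond order between the path's two ends; energies are electronic, at B3LYP-D3(BJ)/def2-SVP, in the gas phase, counted from the minimum at the reactant end of the path. This step's barrier is 42.7 kcal/mol and its reaction energy -2.2 kcal/mol. The saddle point has C7-C3 at 1.76 Å (bond order 0.62) and C1-O6 at 2.15 Å (bond order 0.32). On the mean the two breaking bonds have come 51% of their way at the saddle point; the 409 steps of its class computed alike show a median of 53%, eight of ten between 50% and 56%: this step lies at the lower edge of that span, within a point of its end. Of these steps the half with a reaction energy of -0.4 kcal/mol or under has its saddle points at a median of 53%, the other half at 54%: within a point of each other: in this class the two halves do not part; this step is of the half with the lower reaction energies. Three classes computed alike, in the order of their median reaction energies, each with that median and with the median of how far the bonds have come at its saddle points: a 1,3-dipolar cycloaddition of a nitrile imine to an alkyne, 149 steps: -107.9 kcal/mol, 15%; a 1,3-dipolar cycloaddition of a diazo compound to an alkene, 657 steps: -23.3 kcal/mol, 34%; this step's class, 409 steps: -0.4 kcal/mol, 53%. In 0 of every 100 steps of this step's class the bond that stands in C7-C3's place is further along at the saddle point than the one in C1-O6's, in 100 the other way round; in 0 the two are level or no call can be made; in this step C1-O6 is the further along. A next step of this step's class has 3 points to allow for around the class's median: eight of ten or more of its steps keep within that. At the more reliable ωB97M-V/def2-TZVP the median reaction energy for the 1,3-dipolar cycloaddition of a diazo compound to an alkene would be about -31 kcal/mol in place of -23.3 kcal/mol.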